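Which bonds are made and which are broken in the step `COC(=O)[N-:6]/[N+:2](C)=[N:1]/C.C[CH:4]=[CH2:3]>>COC(=O)[N:6]1[N:2](C)[N:1](C)[CH2:3][C@@H:4]1C`, and what is each molecule on its two sides?

As drawn, from left to right, this step is a 1,3-dipolar cycloaddition of an azimine to an alkene.

Two bonds form: N1-C3, which joins the azimine's methyl-bearing end to the methylene end of propene, and N6-C4, which joins the azimine's other end to the alkene carbon bearing the methyl group. No atoms part from each other in this step. N1-N2 drops to a single bond, and C3-C4 drops to a single bond. The azimine is an open chain of three nitrogens, N6, N2 and N1. N6 carries a formal negative charge and a methoxycarbonyl group, N2 in the middle carries a formal positive charge and a methyl group, and N1 carries a methyl group. In propene, C3 has two hydrogens and C4 has one hydrogen. The product is a saturated five-membered ring of three nitrogens and two carbons. N2 and N6 carry no formal charge in it. C4 is a stereocentre of the product, with a hydrogen, a methyl group, C3 and N6 as its four substituents.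

By reaction energy is meant the difference between the separate, relaxed molecules of the two sides; all energies are electronic energies in the gas phase; the two levels differ in how the energy is computed, not in the structures: the geometries are those of B3LYP-D3(BJ)/def2-SVP.

This step's reaction energy reads -41.3 kcal/mol at M06-2X/def2-TZVP and -42.2 kcal/mol at ωB97M-V/def2-TZVP: a shift of -0.9 kcal/mol.

Over 232 counted steps of this class, shifts run from -2.6 kcal/mol to -1.2 kcal/mol in eight cases of ten, with a median of -2.1 kcal/mol; this step, one of those counted, lies over that span.

For a further step in this class, the reaction energy at ωB97M-V/def2-TZVP is estimated as the one at M06-2X/def2-TZVP less 2.1 kcal/mol, give or take 0.9 kcal/mol, that span's farthest reach from its median; it is the shift's spread that the margin measures: how near either level comes to the true value is another matter.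

Worked on this step, -41.3 kcal/mol less 2.1 kcal/mol makes -43.4 kcal/mol; at ωB97M-V/def2-TZVP the calculation gives -42.2 kcal/mol; the difference, 1.2 kcal/mol, is outside the margin.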